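`[H]/N=[CH:6]\[O:8][C:9](=O)[OH:4]`

Two groups flank the bridging oxygen O8 in the reactant `[H]/N=[CH:6]\[O:8][C:9](=O)[OH:4]`. On one side stands C6, a carbon that bears one hydrogen and a double bond to a nitrogen, and that nitrogen carries a hydrogen of its own. On the other side stands C9, a carbon that bears a carbonyl oxygen and the hydroxyl oxygen O4, whose hydrogen is the only one on any oxygen in the molecule. O8 has a single bond to each of these two carbons, and the molecule as drawn holds no ring and no formal charge. The step as drawn is `[H]/N=[CH:6]\[O:8][C:9](=O)[OH:4]>>O=[C:9]=[O:8].[H]/N=[CH:6]\[OH:4]`. What is called its class here: steps of two public data sets, computed anew, whose bonds form, break and change in order between the same elements and in the same pattern as this one's.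

Four bonds change, all among the atoms C6, O8, C9 and O4. C6-O8 breaks. C9-O4 breaks. C6-O4 forms, and C9-O8 rises to a double bond. One molecule thus gives two. No hydrogen changes its partner: the hydrogen on C6, the N-H bond and the hydrogen on O4 stand the same on both sides of the arrow. The carbonyl oxygen on C9 and the double bond between C6 and its nitrogen also stand the same on both sides. At the saddle point the reacting atoms C6, O8, C9 and O4 form a ring of four atoms. What is new in the products lies at the two carbons: C9 now bears two double bonds to oxygen, one of them to O8, in carbon dioxide, `O=C=O`, and C6 now bears the hydroxyl oxygen O4 in `[H]/N=C\O`.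

Gas phase, electronic energies, barriers from the minimum at the reactant end of the path; the geometries come from B3LYP-D3(BJ)/def2-SVP. 50.9 kcal/mol at B3LYP/def2-SVP, 50.3 kcal/mol at B3LYP-D3(BJ)/def2-SVP: this step's barrier moves by -0.6 kcal/mol between the two. Over 112 steps of the class, computed alike, that change has a median of -0.7 kcal/mol; its middle eight tenths run from -1.5 kcal/mol to -0.1 kcal/mol: this step lies inside that span. A next step of this class computed alike: its barrier at B3LYP/def2-SVP plus the class's median, give or take 0.8 kcal/mol, is what to expect at B3LYP-D3(BJ)/def2-SVP: it held in eight of ten or more of these steps. On this step itself 50.9 kcal/mol with the median added gives 50.2 kcal/mol, 0.1 kcal/mol from the 50.3 kcal/mol at B3LYP-D3(BJ)/def2-SVP: within that allowance; without the median added the miss is 0.6 kcal/mol; this step is one of the 112 steps counted.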